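At the reactant end of the path, before any bond has started to change, two separate molecules are present, and the whole step reads `C[N-:4][N+:8]#[C:5]C(F)(F)F.CC(C)[C:6]#[CH:2]>>CC(C)[c:6]1[c:5](C(F)(F)F)[n:8][n:4](C)[cH:2]1`. As drawn, from left to right, this step is a 1,3-dipolar cycloaddition of a nitrile imine to an alkyne.

What does the nitrile imine bring? The nitrile imine `C[N-:4][N+:8]#[C:5]C(F)(F)F` is an open chain of three reacting atoms, N4, N8 and C5. N4 carries a formal negative charge and a methyl group. N8 is the middle atom, with a formal positive charge, bonded to N4 on one side and to C5 on the other by a triple bond. C5 carries the trifluoromethyl group.

What does the alkyne bring? The alkyne `CC(C)[C:6]#[CH:2]` has its triple bond between C6 and C2. C2 is the terminal carbon and carries one hydrogen. C6 carries the isopropyl group, attached through the carbon of that group that bears two methyl groups.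

Which atoms meet? Two bonds form, and each joins an end of the three-atom chain to one carbon of the alkyne. C5-C6 forms between the carbon bearing the trifluoromethyl group and the carbon bearing the isopropyl group. N4-C2 forms between the nitrogen bearing the methyl group and the carbon bearing the hydrogen. No bond breaks as drawn: every atom keeps in the product the neighbours it had in the reactants.

What becomes of the triple bonds? C5-N8 and C6-C2 are drawn triple in the reactants, and in the product each of them is a bond of a ring. N4 and N8 stay bonded to each other, and the formal charges they carry are gone from the drawn product.

What is the product? It is `CC(C)[c:6]1[c:5](C(F)(F)F)[n:8][n:4](C)[cH:2]1`, a five-membered ring that runs C6, C5, N8, N4, C2 and back to C6. C6 holds the isopropyl group, C5 the trifluoromethyl group, N4 the methyl group and C2 the hydrogen, while N8 carries no group. The isopropyl and trifluoromethyl groups stand on neighbouring ring carbons, and the methyl-bearing nitrogen is the neighbour of the ring carbon that holds the hydrogen.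

What do the reacting atoms form on the way there? At the saddle point C5, C6, C2, N4 and N8 are the reacting atoms, and they form a ring of five atoms.

A bond's progress is the share made of its change in Wiberg bond order from end to end of the path; the energies, electronic, in the gas phase, at B3LYP-D3(BJ)/def2-SVP, count from the complex of the two partners. 9.9 kcal/mol up to the saddle point, -110.1 kcal/mol from end to end of the path. The saddle point has C5-C6 at 2.36 Å (bond order 0.21) and N4-C2 at 2.43 Å (bond order 0.19).

At the saddle point the two forming bonds have come 16% of their way on the mean; its class, 149 steps computed alike, has a median of 15%, with eight of ten from 13% to 17%: this step lies at the upper edge of that span. Halved at the median of their reaction energies, -107.9 kcal/mol, these steps show a median of 14% at the saddle points of the more downhill half and of 16% in the other half: in this class the two halves do not part clearly; this step is of the more downhill half. From class to class: of the 87 classes computed alike, the third whose median reaction energies are the most downhill (-107.9 kcal/mol to -31.5 kcal/mol) has its classes' saddle points at a median of 27%, the middle third 39%, the third at the uphill end (-9.5 kcal/mol to +39.7 kcal/mol) 51%; this step's class, at -107.9 kcal/mol, is of the first third; for related steps textbooks know this direction, the more downhill the earlier the saddle point, as the Hammond postulate.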